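The forecaster had the drawing, the list of bonds that change, the level and the medium, and no number from the calculation. The drawing is this: `O=[S@@:5]1[CH2:1][C:2](c2ccc(Br)cc2)=[CH:7][CH2:8][O:6]1>>O=[S:5]=[O:6].Brc1ccc([C:2](=[CH2:1])[CH:7]=[CH2:8])cc1`. The step drawn here, read from left to right, is a retro-hetero-Diels-Alder loss of sulfur dioxide from a sultine to a diene. As drawn, the ring has six members: S5, C1, C2, C7, C8 and O6. S5 also bears a second oxygen outside the ring, C2 bears the bromophenyl group, and C2 and C7 share the ring's double bond. Two bonds break, C1-S5 and C8-O6. C1-C2 and C7-C8 each rise to a double bond, C2-C7 drops to a single bond, and O6-S5 rises to a double bond, which leaves the free diene and sulfur dioxide. What the forecaster could not see was how far any bond stretches at the saddle point, or how high the climb to it is.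

The forecaster reasoned that the bromophenyl group on C2 would conjugate with the new C1-C2 double bond, and that this would ease the weakening of C1-S5 and stabilise the diene. The forecaster expected that to lower the barrier compared with an unsubstituted ring. The forecaster reasoned that entropy should strongly favour the loss of such a small, very stable molecule, and that the barrier should come within reach of gentle heating. The forecaster judged C1-S5 to be long and weak, and expected it to stretch a great deal at the transition state, since it would break toward what the forecaster mistook for a benzylic-type carbon; C1 is in fact allylic, with the bromophenyl group on C2. The forecaster judged that C8-O6 would be short and strong and should stretch less, since it would break toward what the forecaster mistook for an unactivated carbon; C8 is allylic too. The forecaster assumed that the loss of sulfur dioxide would be roughly even in enthalpy, and that the transition state should therefore sit centrally on the path.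

The optimised saddle point carries a single imaginary frequency of 379i cm-1. The path has a single stage. In this exo transition state the reacting atoms form a ring of six atoms. C1-S5 makes up 22% of the stretching of the two breaking bonds in the imaginary mode, and C8-O6 makes up 78% of the stretching of the two breaking bonds in the imaginary mode.

The bond to sulfur runs from C1-S5 at 1.90 Å at the reactant end of the path to C1-S5 at 2.28 Å at the transition state. The forecast of 2.45 Å for C1-S5 came out 0.17 Å too long. On the oxygen side the calculation has C8-O6 at 1.44 Å at the reactant end of the path and then C8-O6 at 1.99 Å at the transition state. The forecast of 2.05 Å for C8-O6 came out 0.06 Å too long, which counts as a hit. But the guess that C8-O6 would stretch less than C1-S5 does not hold: C8-O6 stretches more.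

The bond orders are of Wiberg's kind, in the IAO basis and the charges are IAO charges, at B3LYP-D3(BJ)/def2-SVP. At O6 the charges are -0.56 e on O6 at the reactant end of the path and -0.67 e on O6 at the transition state. At C8 they are -0.06 e on C8 at the reactant end of the path and -0.12 e on C8 at the transition state. The bond order of C1-S5 at the transition state, 0.43, and that of C8-O6, 0.38, are about the same. The carbon frame stands at C1-C2 with a bond order of 1.35 at the transition state, C7-C8 with a bond order of 1.43 and C2-C7 with a bond order of 1.38. In the leaving fragment the saddle point shows O6-S5 with a bond order of 1.12.

How far have the breaking bonds come? C1-S5 has covered 50% of the way to its product bond order, and C8-O6 has covered 59% of the way to its product bond order. The two breaking bonds have made 54% of their change in bond order on average. The blind forecast that the transition state would be central holds: the saddle point is central.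

That leaves the energy. What follows is free energy (low modes after Grimme, 1 atm) at ωB97M-V/def2-TZVP on geometries from B3LYP-D3(BJ)/def2-SVP in the gas phase wherever nothing else is named, with each barrier counted from the minimum at the reactant end of the path. The step as a whole comes with a -0.9 kcal/mol reaction energy in free energy (low modes after Grimme, 1 atm) between the minima at the two ends of the path at ωB97M-V/def2-TZVP//B3LYP-D3(BJ)/def2-SVP in the gas phase. The climb to the saddle point comes to a barrier of 21.6 kcal/mol in free energy (low modes after Grimme, 1 atm) above the minimum at the reactant end of the path at ωB97M-V/def2-TZVP//B3LYP-D3(BJ)/def2-SVP in the gas phase. The blind forecast of 28.0 kcal/mol for the barrier in free energy (low modes after Grimme, 1 atm) above the minimum at the reactant end of the path at ωB97M-V/def2-TZVP//B3LYP-D3(BJ)/def2-SVP in the gas phase came out 6.4 kcal/mol too high.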